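Start with the groups that sit on and next to the reacting atoms in `CC[N:7](/[CH:2]=[N:5]/C(F)F)[C:6](C)=O>>CC/[N:7]=[CH:2]/[N:5](C(F)F)[C:6](C)=O`. As drawn, from left to right, this step is a 1,3-shift of an acyl group between the two nitrogens of an amidine. In the reactant, N7 carries three substituents: an ethyl group, the acetyl group through its carbonyl carbon C6, and C2. C2 bears one hydrogen and is joined to N7 by a single bond and to N5 by a double bond. N5 has two neighbours, C2 and the carbon of a difluoromethyl group. C6 bears a methyl group and the carbonyl oxygen as well as its bond to N7. In the product, the acetyl group stands on N5, which has three substituents: C2, C6 and the difluoromethyl carbon. N7 has two neighbours there, the ethyl carbon and C2. The new bond C6-N5 forms and the bond C6-N7 breaks, as C6 passes from N7 to N5. The N7-C2 bond rises to a double bond, and the C2-N5 bond drops to a single bond. A barrier is counted from the reactant at its lowest located minimum; the level is B3LYP-D3(BJ)/def2-SVP throughout, and the kind of energy is electronic; the geometries are those optimised in the gas phase, and a solvent model enters by single-point energies on them. For this step the calculation gives a barrier of 41.5 kcal/mol in the gas phase and of 41.6 kcal/mol in a conductor-like polarizable continuum model of acetonitrile, and the shift is +0.1 kcal/mol. Among the steps counted for the class, 86 in all, the shifts centre on a median of -2.1 kcal/mol, with eight of ten inside -3.8 kcal/mol to -0.8 kcal/mol; this step is one of the counted; it lies above that span. As for a further step of this class, the class's rule gives that step's barrier in the conductor-like model of acetonitrile as the one in the gas phase less 2.1 kcal/mol, the margin being 1.7 kcal/mol (so far does the span reach from its median); the margin speaks of the shift alone and leaves open whether the continuum model is right; with 1.7 kcal/mol of margin on 2.1 kcal/mol, eight cases of ten share the sign of the shift, while its size runs from -3.8 kcal/mol to -0.8 kcal/mol. With this step's own numbers the rule reads 41.5 kcal/mol less 2.1 kcal/mol, or 39.4 kcal/mol, beside 41.6 kcal/mol computed in the conductor-like model of acetonitrile, a distance of 2.2 kcal/mol, outside the margin; the barrier in the gas phase, left as it is, lies 0.1 kcal/mol from the value computed in the conductor-like model of acetonitrile: nearer than the rule's estimate.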